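`COC(OC)[C:3]#[N+:9][CH-:4][C:7](C)=[C:2](C)[CH3:1]`

The nitrile carbon C3 carries a dimethoxymethyl group and is bonded to N9, and N9 is bonded to C4, a carbon with one hydrogen. C4 is bonded to C7, which holds a methyl group. C7 is double-bonded to C2, which holds two methyl groups, one of them C1. H1 is one of the three hydrogens on C1. The whole step is drawn as `COC(OC)[C:3]#[N+:9][CH-:4][C:7](C)=[C:2](C)[CH3:1]>>COC(OC)/[CH:3]=[N:9]/[CH:4]=[C:7](/C)[C:2](C)=[CH2:1]`.

The step drawn here, read from left to right, is a [1,6] shift of hydrogen from a methyl group, cis to the dipole on the far carbon of the vinyl group, to the nitrile carbon of a C-vinyl nitrile ylide, giving a 2-azatriene.

Which bonds have to change? The bond H1-C1 breaks and the bond H1-C3 forms. In the same step, C1-C2 rises to a double bond, C2-C7 drops to a single bond, C7-C4 rises to a double bond, and C3-N9 drops from a triple to a double bond.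

In what follows, by bond order is meant the Wiberg bond order in the IAO basis, by charge the IAO charge, at B3LYP-D3(BJ)/def2-SVP. How long are the two bonds to H1 on the way across, and how far has each come? The ends of the path give the scale, with an H1-C1 distance of 1.11 Å at the reactant end of the path and an H1-C3 distance of 1.11 Å at the product end of the path. The calculation finds lengths of 1.44 Å for H1-C3 and 1.29 Å for H1-C1 at the transition state. Beside these lengths stand an H1-C3 bond order of 0.38 and an H1-C1 bond order of 0.55. H1-C3 has covered 41% of the way to its product bond order, and H1-C1 has covered 42% of the way to its product bond order.

Does one of the two stand further on? At the transition state, H1-C1 and H1-C3 are about equally far along.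

Where between reactant and product does this point lie? The transition state is central, and on average the two forming and breaking bonds stand at 41% of their change in bond order at the transition state.

What does the carbon chain from C1 to C4 look like at this point? The optimised structure has a C1-C2 bond order of 1.25, a C7-C4 bond order of 1.29 and a C2-C7 bond order of 1.47. Does the path divide into separate stages? Along the path the bonds change in one stage.

What charge does H1 carry on its way from C1 to C3? The computed values are a charge of 0.14 e on H1 at the reactant end of the path and a charge of 0.13 e on H1 at the transition state.

How high is the climb to the transition state? Here energies are given in electronic energy at M06-2X/def2-TZVP//B3LYP-D3(BJ)/def2-SVP in the gas phase and a barrier is counted from the reactant at its lowest located minimum, unless something else is named. The climb comes out as a 16.7 kcal/mol barrier above the reactant at its lowest located minimum, in electronic energy at M06-2X/def2-TZVP//B3LYP-D3(BJ)/def2-SVP in the gas phase.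

Where does the step end? It closes with a -25.6 kcal/mol reaction energy between the reactant and the product, each at its lowest located minimum, in electronic energy at M06-2X/def2-TZVP//B3LYP-D3(BJ)/def2-SVP in the gas phase.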